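The question is which bonds change when `C/[N:3]=[N+:4](\C)[N-:6]c1c(F)c(F)c(F)c(F)c1F` meets `Br[C:2]#[CH:1]`, and how high the barrier of this step is.

One partner is a chain of three nitrogens, N3, N4 and N6. N3 carries a methyl group and is joined to N4 by a double bond. N4, the middle atom, carries another methyl group and the formal positive charge. N6 carries the formal negative charge and the pentafluorophenyl group. The other partner is a short alkyne: C2 carries bromine, C1 carries hydrogen, and a triple bond joins them. The two ends of the nitrogen chain, N3 and N6, are the atoms that bond to the alkyne, and the middle atom N4 bonds to neither carbon.

The whole change as drawn is `C/[N:3]=[N+:4](\C)[N-:6]c1c(F)c(F)c(F)c(F)c1F.Br[C:2]#[CH:1]>>C[N:3]1[N:4](C)[N:6](c2c(F)c(F)c(F)c(F)c2F)[CH:1]=[C:2]1Br`. Reading the labels, N3 goes to C2, the carbon with the bromine, and N6 goes to C1, the carbon with the hydrogen. So two bonds form, N3-C2 and N6-C1, in the same step. No bond breaks as drawn. N3-N4 drops to a single bond, and C2-C1, triple in the alkyne, stands as a double bond in the product. The formal charges on N4 and N6 are gone in the product, where N4 has three single bonds: to its methyl group, to N3 and to N6. The product `C[N:3]1[C:2](Br)=[CH:1][N:6](c2c(F)c(F)c(F)c(F)c2F)[N:4]1C` holds a five-membered ring with the methyl groups on N3 and N4, the pentafluorophenyl group on N6, bromine on C2 and hydrogen on C1. At the saddle point the reacting atoms form a ring of five atoms. What remains is the height of the barrier.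

Energies are electronic, at B3LYP-D3(BJ)/def2-SVP; the barrier is counted from the complex of the two partners; each number in a solvent rests on single points at the gas-phase geometries and is set against the gas phase; 0.5 kcal/mol or less counts as about the same. The saddle point in question is the one that joins N3 to C2 and N6 to C1. For this step the calculation gives a barrier of 17.3 kcal/mol in the gas phase. In the conductor-like model acetonitrile raises the barrier by 1.5 kcal/mol and toluene raises it by 0.8 kcal/mol. In SMD acetonitrile raises the barrier by 0.3 kcal/mol and toluene lowers it by 0.5 kcal/mol: both count as about the same as in the gas phase. The two continuum models part most for toluene: SMD gives a barrier 1.3 kcal/mol lower than the conductor-like model. Charges are IAO charges. The labelled atoms are the three nitrogens N3, N4 and N6 of the chain and the two alkyne carbons C1 and C2, and at them N3-C2 and N6-C1 form, N3-N4 drops to a single bond and C2-C1 goes from triple to double. Signs aside, the labelled atoms bear 0.27 e less charge at the transition state than at the reactant end of the path. In every 100 steps computed alike whose labelled atoms bear over 0.10 e less charge, signs aside, at the transition state, acetonitrile in the conductor-like model lowers the barrier in 31, raises it in 34 and leaves it about the same in 35: this step belongs to the 34 with the higher barrier; in SMD acetonitrile leaves this step's barrier about the same.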